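Bonds to make and break in `O=[S@:8](c1ccncc1)[O:2][CH2:3][C:9]#[CH:4]>>O=[S@@:8](c1ccncc1)([CH:4]=[C:9]=[CH2:3])=[O:2]`: C4-S8 forms and C3-O2 breaks. As drawn, from left to right, this step is a [2,3] rearrangement of a propargyl sulfinate to an allenyl sulfone. On the left, S8 carries three groups as drawn: a pyridine ring, an unlabelled oxygen on a double bond, and O2 on a single bond. The pyridine ring has six atoms, and its nitrogen stands opposite the carbon bonded to sulfur. O2 links on to C3, a methylene carbon. C3 is bonded to C9, one end of the carbon-carbon triple bond, and C4 at the other end is a terminal carbon with one hydrogen. On the right, S8 carries four groups: the pyridine ring, the unlabelled oxygen, O2 and C4. O2-S8 rises to a double bond, and sulfur is the sole partner of O2. C9-C3 rises to a double bond, and C4-C9, triple on the left, is a double bond on the right. The product's three carbons make a chain of two adjacent double bonds: C3 at one end with two hydrogens, C9 in the middle with none, and C4 at the other end with one hydrogen and the sulfur. By reaction energy is meant the difference between the reactant and the product, each at its lowest located minimum; the geometries come from B3LYP-D3(BJ)/def2-SVP and stay the same at both levels; electronic energies in the gas phase are used throughout. At M06-2X/def2-TZVP this step's reaction energy is -11.1 kcal/mol; at ωB97M-V/def2-TZVP it is -13.8 kcal/mol: the reaction energy shifts by -2.7 kcal/mol. Within the class, over 78 counted steps, the shift has its median at -3.1 kcal/mol; -3.6 kcal/mol to -2.5 kcal/mol holds eight of ten; this step is among those counted and lies inside that span. For a further step in this class, take 3.1 kcal/mol off its reaction energy at M06-2X/def2-TZVP to estimate the one at ωB97M-V/def2-TZVP, give or take 0.6 kcal/mol (how far the span above reaches from its median); the margin tells how well the one level can stand in for the other in this class, not how accurate either is. This step by the rule: -11.1 kcal/mol less 3.1 kcal/mol comes to -14.2 kcal/mol, against -13.8 kcal/mol at ωB97M-V/def2-TZVP, a gap of 0.4 kcal/mol, inside the margin.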